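`C[C:6]([CH3:4])=[CH:7][CH-:9][N+:8]#[C:10]c1cccc(C(F)(F)F)c1`

Two bonds have to change, H4-C4 and H4-C10, and we put the whole step on the board: `C[C:6]([CH3:4])=[CH:7][CH-:9][N+:8]#[C:10]c1cccc(C(F)(F)F)c1>>C[C:6](=[CH2:4])/[CH:7]=[CH:9]\[N:8]=[CH:10]\c1cccc(C(F)(F)F)c1`. H4-C4 breaks and H4-C10 forms, so a hydrogen leaves the methyl carbon C4 and arrives on C10, the carbon that carries the aryl ring with its trifluoromethyl group. As drawn, from left to right, this step is a [1,6] shift of hydrogen from a methyl group, cis to the dipole on the far carbon of the vinyl group, to the nitrile carbon of a C-vinyl nitrile ylide, giving a 2-azatriene.

Now let us read the rest of the chain from the two drawings. C4-C6 rises to a double bond, C6-C7 drops to a single bond, and C7-C9 rises to a double bond. The carbon-nitrogen triple bond of the reactant is drawn as a double bond in the product, and the formal charges on C9 and N8 are gone. So the hydrogen moves and the whole chain is redrawn around it.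

That leaves us with three questions on the board. How high is the saddle point above the reactant? How much energy lies between reactant and product? And how far does each of these numbers differ from one level of theory to another?

We take our structures from one optimisation: the saddle point and the minima on both sides are optimised at B3LYP-D3(BJ)/def2-SVP, and each further level is a single point on those structures. The level is B3LYP-D3(BJ)/def2-SVP in the gas phase, the energies are given in electronic energy and a barrier is counted from the reactant at its lowest located minimum, unless something else is named. For the step, the calculation finds a barrier of 12.5 kcal/mol at B3LYP-D3(BJ)/def2-SVP in the gas phase, in electronic energy, above the reactant at its lowest located minimum. Between the two ends of the step we write down a -25.0 kcal/mol reaction energy at B3LYP-D3(BJ)/def2-SVP in the gas phase, in electronic energy, between the reactant and the product, each at its lowest located minimum. These two entries are the reference for everything that comes next on the board.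

We begin the single points with PBE0-D3(BJ)/def2-SVP, which carries the basis set of the geometry's own level. Its entry for the step is a barrier of 11.1 kcal/mol at PBE0-D3(BJ)/def2-SVP//B3LYP-D3(BJ)/def2-SVP in the gas phase, in electronic energy, above the reactant at its lowest located minimum. Beside it goes a -24.5 kcal/mol reaction energy at PBE0-D3(BJ)/def2-SVP//B3LYP-D3(BJ)/def2-SVP in the gas phase, in electronic energy, between the reactant and the product, each at its lowest located minimum. With B3LYP-D3(BJ)/def2-SVP as the reference, PBE0-D3(BJ)/def2-SVP//B3LYP-D3(BJ)/def2-SVP gives a barrier, counted from the reactant at its lowest located minimum, that is 1.4 kcal/mol lower, in electronic energy in the gas phase.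

The next name on the board is M06-2X/6-31G(d), another functional with another basis set. On the same structures the step comes out with a barrier of 15.1 kcal/mol at M06-2X/6-31G(d)//B3LYP-D3(BJ)/def2-SVP in the gas phase, in electronic energy, above the reactant at its lowest located minimum. We note a -27.5 kcal/mol reaction energy at M06-2X/6-31G(d)//B3LYP-D3(BJ)/def2-SVP in the gas phase, in electronic energy, between the reactant and the product, each at its lowest located minimum in the column beside it. With B3LYP-D3(BJ)/def2-SVP as the reference, M06-2X/6-31G(d)//B3LYP-D3(BJ)/def2-SVP gives a barrier, counted from the reactant at its lowest located minimum, that is 2.6 kcal/mol higher, in electronic energy in the gas phase.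

Two levels remain, and they share a basis set: ωB97X-D/def2-TZVP and ωB97M-V/def2-TZVP. We take them one at a time. The former assigns the step a barrier of 15.0 kcal/mol at ωB97X-D/def2-TZVP//B3LYP-D3(BJ)/def2-SVP in the gas phase, in electronic energy, above the reactant at its lowest located minimum. For its other column we enter a -25.8 kcal/mol reaction energy at ωB97X-D/def2-TZVP//B3LYP-D3(BJ)/def2-SVP in the gas phase, in electronic energy, between the reactant and the product, each at its lowest located minimum. With B3LYP-D3(BJ)/def2-SVP as the reference, ωB97X-D/def2-TZVP//B3LYP-D3(BJ)/def2-SVP gives a barrier, counted from the reactant at its lowest located minimum, that is 2.5 kcal/mol higher, in electronic energy in the gas phase.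

The last row of our board starts with a barrier of 15.6 kcal/mol at ωB97M-V/def2-TZVP//B3LYP-D3(BJ)/def2-SVP in the gas phase, in electronic energy, above the reactant at its lowest located minimum. Next to that entry stands a -27.5 kcal/mol reaction energy at ωB97M-V/def2-TZVP//B3LYP-D3(BJ)/def2-SVP in the gas phase, in electronic energy, between the reactant and the product, each at its lowest located minimum. With B3LYP-D3(BJ)/def2-SVP as the reference, ωB97M-V/def2-TZVP//B3LYP-D3(BJ)/def2-SVP gives a barrier, counted from the reactant at its lowest located minimum, that is 3.1 kcal/mol higher, in electronic energy in the gas phase.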